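The bonds to make and break, as `CCC(=O)C(C)(C)[C:7]#[CH:2].C[S:9][OH:8]>>CCC(=O)C(C)(C)[C:7](=[CH2:2])[S@:9](C)=[O:8]` draws them: C2-H8 forms, C7-S9 forms, O8-H8 breaks. The step drawn here, read from left to right, is a syn addition of a sulfenic acid to an alkyne over five centres, giving the vinyl sulfoxide. The alkyne partner, `[CH:2]#[C:7]C(C)(C)C(=O)CC`, is a ketone. One side of its carbonyl carbon has an ethyl group; the other side has a carbon that bears two methyl groups and the alkyne. The alkyne is terminal: C2 is its end carbon and carries one hydrogen, while C7 is its inner carbon and carries none. The other partner, `C[S:9][OH:8]`, is the sulfenic acid. Its sulfur, S9, carries a methyl group and O8, and O8 carries H8. On the product side stands `[CH2:2]=[C:7]([S@:9](C)=[O:8])C(C)(C)C(=O)CC`, a ketone that now has the vinyl sulfoxide group in place of the alkyne. H8 passes from O8 to C2, and C2 ends as a methylene end with two hydrogens. C7 carries S9, C2 and the carbon with the two methyl groups. C2-C7 is drawn as a triple bond in the alkyne and as a double bond in the product. The sulfur-oxygen link is drawn single in the acid and double in the sulfoxide, where O8 carries no hydrogen. S9 bears the methyl group, O8 and C7, and it is drawn with a defined configuration. All energies are electronic energies in the gas phase; both levels are run on one set of geometries, from B3LYP-D3(BJ)/def2-SVP; reaction energies are differences between the separate, relaxed molecules of the two sides. At B3LYP/def2-SVP this step's reaction energy is -16.5 kcal/mol; at B3LYP-D3(BJ)/def2-SVP it is -26.9 kcal/mol; that is a shift of -10.4 kcal/mol. In this class, with 289 steps counted, the shift has a median of -7.2 kcal/mol, eight of ten from -9.7 kcal/mol to -5.6 kcal/mol; this step, one of those counted, lies under that span. On a further step of the class, take 7.2 kcal/mol off the value at B3LYP/def2-SVP, and the result estimates that step's reaction energy at B3LYP-D3(BJ)/def2-SVP, give or take 2.5 kcal/mol, that span's farthest reach from its median; the margin is on the shift between the two levels alone, not on how accurate either level is. Worked on this step, -16.5 kcal/mol less 7.2 kcal/mol makes -23.7 kcal/mol, against -26.9 kcal/mol at B3LYP-D3(BJ)/def2-SVP, 3.2 kcal/mol away, outside the margin.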